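The bond to be made in `C[N@@+:3](c1ccc(Br)cc1)([CH2:4][C:2]#[CH:5])[O-:6]>>C[N:3](c1ccc(Br)cc1)[O:6][CH:5]=[C:2]=[CH2:4]` is C5-O6, and the bond to be broken is C4-N3. As drawn, from left to right, this step is a [2,3] shift of propargylamine N-oxides to O-allenyl hydroxylamines. In the reactant N3 is a stereocentre with a formal positive charge, and it carries four different substituents: a methyl group, a para-bromophenyl group, O6 with a formal negative charge, and the methylene carbon C4. C4 is linked to C2, and C2 is joined by a triple bond to C5, the terminal alkyne carbon with one hydrogen. The new bond joins the two ends of the five-atom chain O6, N3, C4, C2, C5. In the product C2-C4 rises to a double bond and C5-C2 is a double bond, so C2 is the central carbon of an allene whose ends are C4, a terminal methylene, and C5, which bears one hydrogen and O6. N3 and O6 are formally neutral, and O6 now bridges N3 and C5. Gas phase, electronic energies, barriers from the reactant at its lowest located minimum; the geometries come from B3LYP-D3(BJ)/def2-SVP. This step's barrier reads 23.9 kcal/mol at M06-2X/def2-TZVP and 22.6 kcal/mol at ωB97M-V/def2-TZVP, a move by -1.3 kcal/mol. In its class the 36 steps computed alike have a median move of -2.0 kcal/mol; eight of ten moves range from -2.7 kcal/mol to -1.0 kcal/mol: this step lies inside that span. Take what M06-2X/def2-TZVP gives for the barrier of a next step computed alike, add the class's median, and the result estimates the ωB97M-V/def2-TZVP barrier within an allowance of 1.0 kcal/mol: the sum lay that near in eight of ten or more of the steps counted. If nothing is added, this step's barrier at M06-2X/def2-TZVP is 1.3 kcal/mol off the one at ωB97M-V/def2-TZVP; with the median added the sum reads 21.9 kcal/mol and misses by 0.7 kcal/mol: within the allowance. This step belongs to the 36 steps counted.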